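`N[C:1](=O)[C:2](N)=O.C/[CH:7]=[CH:4]/N`

Let us put the ring of four reacting atoms at the saddle point on the board, C1, C2, C4 and C7, and write the whole reaction beneath it: `N[C:1](=O)[C:2](N)=O.C/[CH:7]=[CH:4]/N>>C[CH:7]([C:1](N)=O)[CH:4](N)[C:2](N)=O`. On the left of the arrow, C1 and C2 are the two carbonyl carbons of `N[C:1](=O)[C:2](N)=O`, bonded to each other, and each carries an amino group. C4 and C7 are the two doubly bonded carbons of `C/[CH:7]=[CH:4]/N`: C4 bears the amino group and C7 the methyl group. On the right, C1 is bonded to C7 and C2 to C4. So C4-C2 is a new bond, C7-C1 is a new bond, C2-C1 breaks and C4-C7 drops to a single bond.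

We have the saddle point and the minima on both sides from an optimisation at B3LYP-D3(BJ)/def2-SVP, in gas phase. Every other level we write up here is a single point on those structures, which stay untouched from now on. How high is this saddle point at its own level? And what number stands beside it at each of the others?

Barriers are counted from the separated molecules; unless something else is named they are given in electronic energy, in the gas phase, at B3LYP-D3(BJ)/def2-SVP. For the level of the geometry itself, the calculation gives a barrier in electronic energy above the separated molecules at B3LYP-D3(BJ)/def2-SVP in the gas phase that comes to 48.1 kcal/mol.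

Next on the board stands the other level with this same basis set. What does the saddle point cost there? On the same geometries we get a barrier in electronic energy above the separated molecules at B3LYP/def2-SVP//B3LYP-D3(BJ)/def2-SVP in the gas phase that comes to 57.2 kcal/mol. Going from B3LYP-D3(BJ)/def2-SVP to B3LYP/def2-SVP//B3LYP-D3(BJ)/def2-SVP, in electronic energy in the gas phase, raises the barrier, counted from the separated molecules, by 9.1 kcal/mol.

Then we change functional and basis set at once and turn to ωB97M-V/def2-TZVP. On those geometries we arrive at a barrier in electronic energy above the separated molecules at ωB97M-V/def2-TZVP//B3LYP-D3(BJ)/def2-SVP in the gas phase that comes to 53.1 kcal/mol. Going from B3LYP-D3(BJ)/def2-SVP to ωB97M-V/def2-TZVP//B3LYP-D3(BJ)/def2-SVP, in electronic energy in the gas phase, raises the barrier, counted from the separated molecules, by 5.0 kcal/mol.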